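How large is the gap between two kinds of calculation for the barrier of this step, and what allowance does a next step of its kind need?

Start with the drawing: `C[O:9][CH2:1][C@@H:7](O)[O:4]O>>C[O:9][C@@H:7](O)[CH2:1][O:4]O`. On the methylene carbon C1 sits a methoxy group, bound through O9; on its neighbour C7, a stereocentre, sit a hydroxyl group, one hydrogen and a hydroperoxy group, bound through O4.

What changes in this step is this: two carbon-oxygen bonds form and two carbon-oxygen bonds break; the class of this step holds steps that start from one molecule, taken from two public data sets and computed anew, that share one pattern of such changes with it. Membership goes by the changing bonds and by which of them share an atom, not by what else the molecule bears; the largest member has 9 non-hydrogen atoms.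

The reactant is one open-chain molecule, a methyl ether and a hydroperoxide on a two-carbon backbone. Four bonds change, all of them between the atoms just named. C7-O9 forms, and C1-O4 forms. C7-O4 breaks, and C1-O9 breaks. The reacting atoms C1, C7, O4 and O9 form a ring of four atoms at the saddle point. The product is an isomer of the reactant, with the methoxy group now on C7 beside the hydroxyl group and the hydrogen, and the hydroperoxy group on the methylene carbon C1.

Gas phase, electronic energies, barriers from the minimum at the reactant end of the path; the geometries come from B3LYP-D3(BJ)/def2-SVP. From B3LYP-D3(BJ)/def2-SVP to ωB97M-V/def2-TZVP this step's barrier goes from 74.9 kcal/mol to 78.8 kcal/mol: by +3.9 kcal/mol. The 127 steps of its class computed alike show +3.4 kcal/mol in the median for that change, eight of ten between +0.9 kcal/mol and +5.3 kcal/mol: this step lies inside that span. For a next step computed alike expect the barrier at ωB97M-V/def2-TZVP within 2.5 kcal/mol of its barrier at B3LYP-D3(BJ)/def2-SVP plus the class's median: eight of ten or more of the counted steps lay inside. If nothing is added, this step's barrier at B3LYP-D3(BJ)/def2-SVP is 3.9 kcal/mol off the one at ωB97M-V/def2-TZVP; the class's median added gives a sum of 78.3 kcal/mol, 0.5 kcal/mol away: within the allowance. This step is itself among the 127 steps counted.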